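`C/[C:6](O[CH:4]=[O:3])=[CH:1]\N`

Bonds that change: C6-C4 forms and C1-O3 forms; those are the two new bonds. In the same step C6-C1 drops to a single bond and C4-O3 drops to a single bond. Nothing is cut outright.

The starting material is `C/[C:6](O[CH:4]=[O:3])=[CH:1]\N`. C6 carries a methyl group and an oxygen that links it to the formyl carbon C4; C1 carries the amino group; O3 is the formyl oxygen. The alkene pair and the formyl pair sit in one molecule, joined through that linking oxygen, so the step is a ring closure within one molecule. The product is `C[C@@:6]12O[C@@H:4]1[O:3][C@H:1]2N`. Reading the drawing: C6, the linking oxygen and C4 now make a three-membered ring, and C6, C4, O3 and C1 make a four-membered ring, the two rings sharing the new C6-C4 bond. At the saddle point the reacting atoms C6, C4, O3 and C1 form a ring of four atoms.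

The saddle point and the minima on both sides of it were optimised at B3LYP-D3(BJ)/def2-SVP in the gas phase; the other two levels are single points on those same structures.

Questions for myself. How high is the climb to a saddle point that closes two small rings in one go? How much does that figure move when the level changes, and in which direction? Convention to fix before any energy: energies are given in electronic energy at B3LYP-D3(BJ)/def2-SVP in the gas phase, unless something else is named, and a barrier is counted from the minimum at the reactant end of the path.

Shifts, taking one level after the other. For the step to the second level, in electronic energy in the gas phase, the change from B3LYP-D3(BJ)/def2-SVP to M06-2X/def2-TZVP//B3LYP-D3(BJ)/def2-SVP lowers the barrier, counted from the minimum at the reactant end of the path, by 2.7 kcal/mol. For the step to the third level, in electronic energy in the gas phase, the change from B3LYP-D3(BJ)/def2-SVP to ωB97M-V/def2-TZVP//B3LYP-D3(BJ)/def2-SVP lowers the barrier, counted from the minimum at the reactant end of the path, by 4.7 kcal/mol.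

Now the barriers themselves, same order of levels. According to the calculation, the barrier in electronic energy above the minimum at the reactant end of the path in the gas phase, always with the saddle point and the minima on both sides as optimised at B3LYP-D3(BJ)/def2-SVP, comes to 60.1 kcal/mol at B3LYP-D3(BJ)/def2-SVP, 57.4 kcal/mol at M06-2X/def2-TZVP and 55.4 kcal/mol at ωB97M-V/def2-TZVP.

Reaction energies, kept apart from the barriers and again in the same order. How does the bicyclic product stand against the open-chain reactant? The calculation gives a 39.8 kcal/mol reaction energy in electronic energy between the minima at the two ends of the path at B3LYP-D3(BJ)/def2-SVP in the gas phase. The second level gives a 32.4 kcal/mol reaction energy in electronic energy between the minima at the two ends of the path at M06-2X/def2-TZVP//B3LYP-D3(BJ)/def2-SVP in the gas phase. The third level gives a 31.6 kcal/mol reaction energy in electronic energy between the minima at the two ends of the path at ωB97M-V/def2-TZVP//B3LYP-D3(BJ)/def2-SVP in the gas phase.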